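Start with what sits on the reacting atoms in `C[C:3](Cl)=[C:1]=O.COC(C)=[C:4]=[O:5]>>CO/C(C)=[C:4]1/[C@:3](C)(Cl)[C:1](=O)[O:5]1`. You will see that C3 carries a methyl group and a chlorine, and that it is double-bonded to C1, the central carbon of the chlorine-bearing ketene. C4 is the central carbon of the methoxy-bearing ketene. It is double-bonded to O5 and to a carbon that holds a methyl group and a methoxy group. What must change? C3-C4 forms and C1-O5 forms, while C3-C1 drops to a single bond and C4-O5 drops to a single bond. The product carries a four-membered ring.

The step drawn here, read from left to right, is a [2+2] cycloaddition of two ketenes to a 4-alkylidene beta-lactone (the diketene type).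

How high should the barrier be? The forecaster reasoned that the methoxy group would push electron density toward C4 and O5. It thought that the chlorine would make C1 a better acceptor for O5. That should bring the barrier below that of an unsubstituted pair. The forecaster argued that the fully substituted C3 and the new ring would cost some energy. And what of the energy released? The forecaster reasoned that trading two cumulated double bonds for two new single bonds, a lactone carbonyl and an enol ether type double bond would be clearly exothermic. It assumed that the new ring and the substituted C3 would temper that release.

So how high is the climb? Energies are given in electronic energy at ωB97M-V/def2-TZVP//B3LYP-D3(BJ)/def2-SVP in the gas phase, unless something else is named, and a barrier is counted from the separated molecules. The calculation arrives at a 17.0 kcal/mol barrier in electronic energy above the separated molecules at ωB97M-V/def2-TZVP//B3LYP-D3(BJ)/def2-SVP in the gas phase. As for the barrier itself, the blind forecast of 23.0 kcal/mol for the barrier in electronic energy above the separated molecules at ωB97M-V/def2-TZVP//B3LYP-D3(BJ)/def2-SVP in the gas phase was 6.0 kcal/mol too high.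

What do other levels make of the same structures? With the saddle point and the minima on both sides kept as optimised at B3LYP-D3(BJ)/def2-SVP, the barrier in electronic energy above the separated molecules in the gas phase comes to 12.7 kcal/mol at B3LYP-D3(BJ)/def2-SVP, 12.7 kcal/mol at B3LYP-D3(BJ)/6-31G(d), 16.0 kcal/mol at M06-2X/6-31G(d), 11.2 kcal/mol at PBE0-D3(BJ)/def2-SVP and 17.0 kcal/mol at ωB97M-V/def2-TZVP. Take the basis set first: set against B3LYP-D3(BJ)/def2-SVP, B3LYP-D3(BJ)/6-31G(d)//B3LYP-D3(BJ)/def2-SVP moves the barrier, counted from the separated molecules, by 0.0 kcal/mol, which counts as about the same, both in electronic energy in the gas phase. Then change the functional and the basis set: set against B3LYP-D3(BJ)/def2-SVP, M06-2X/6-31G(d)//B3LYP-D3(BJ)/def2-SVP raises the barrier, counted from the separated molecules, by 3.3 kcal/mol, both in electronic energy in the gas phase. With the functional changed alone, set against B3LYP-D3(BJ)/def2-SVP, PBE0-D3(BJ)/def2-SVP//B3LYP-D3(BJ)/def2-SVP lowers the barrier, counted from the separated molecules, by 1.4 kcal/mol, both in electronic energy in the gas phase.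

Where does the step lead? The path has a -40.7 kcal/mol reaction energy in electronic energy between the minima at the two ends of the path at B3LYP-D3(BJ)/def2-SVP in the gas phase. The two ends show a -42.9 kcal/mol reaction energy in electronic energy between the minima at the two ends of the path at ωB97M-V/def2-TZVP//B3LYP-D3(BJ)/def2-SVP in the gas phase. The separated sides show a -47.6 kcal/mol reaction energy in electronic energy between the separate, relaxed molecules of the two sides at ωB97M-V/def2-TZVP//B3LYP-D3(BJ)/def2-SVP in the gas phase. The blind forecast of -24.0 kcal/mol for the reaction energy in electronic energy between the separate, relaxed molecules of the two sides at ωB97M-V/def2-TZVP//B3LYP-D3(BJ)/def2-SVP in the gas phase was 23.6 kcal/mol too high.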